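`c1ccc(/[CH:3]=[CH:9]\[CH2:1][SiH3:8])cc1>>c1ccc([C@H:3]([SiH3:8])[CH:9]=[CH2:1])cc1`

`C/[CH:3]=[CH:9]\[CH2:1][SiH3:8]>>C[C@@H:3]([CH:9]=[CH2:1])[SiH3:8]`

Read from left to right, both reactions drawn here are of one class: each is a 1,3-silyl shift of an allylsilane.

One group separates the two starting molecules: the phenyl member carries a phenyl ring on C3, and the methyl member carries a methyl group there. The rest is drawn alike. Each molecule is an allylsilane built on the three-carbon chain C1, C9, C3. A silyl group, silicon Si8 with its three hydrogens, sits on the methylene end C1, and the chain's double bond joins C9 and C3.

In both reactions the silyl group changes ends of that chain: Si8-C3 forms and Si8-C1 breaks. In the same step, C9-C3 drops to a single bond and C1-C9 rises to a double bond.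

The changed group sits directly on a reacting atom. C3 is the carbon that receives Si8, and the phenyl ring or methyl group stays attached to it.

Each product is again an allylsilane, now with a terminal vinyl group made of C9 and C1. In the product of the phenyl member, C3 bears Si8, a hydrogen, the vinyl group and the phenyl ring. In the product of the methyl member, the methyl group takes the place of that ring.

No structure is optimised anew for the other kind of energy: geometries and harmonic frequencies are those of B3LYP-D3(BJ)/def2-SVP; for either member a barrier is the height above the reactant at its lowest located minimum; at 1.0 kcal/mol or less a gap counts as too close to call; the barriers are told at B3LYP-D3(BJ)/def2-SVP, in the gas phase, all of them; 298.15 K and 1 atm, ideal gas, are the conditions of the free energies.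

In electronic energy the barrier is 48.6 kcal/mol for the phenyl member and 51.8 kcal/mol for the methyl member: the two lie 3.2 kcal/mol apart, and the phenyl member has the lower barrier.

The phenyl member comes to a barrier of 48.3 kcal/mol in free energy, the methyl member to one of 51.7 kcal/mol, a gap of 3.4 kcal/mol with the phenyl member as the lower.

The barriers move by -0.3 kcal/mol for the phenyl member and by -0.1 kcal/mol for the methyl member between electronic energy and free energy; the gap between the two, counted as the methyl member's barrier less the phenyl member's, changes from +3.2 kcal/mol to +3.4 kcal/mol, by 0.2 kcal/mol.

Among 245 counted pairs that 186 reactions of the class form, 0.4 kcal/mol is the median size of a barrier's move and 0.3 kcal/mol that of a gap's; eight of ten gaps move by 0.6 kcal/mol or less; the order that is called in electronic energy, in 158 pairs, stands in free energy in 145, is turned round in none and is too close to call in 13; the count holds this pair too.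

With a further pair of the class in view, the gap in free energy is estimated as the gap in electronic energy, plus or minus 0.6 kcal/mol in eight cases of ten; against a gap's 0.3 kcal/mol, a barrier's own median move is 0.4 kcal/mol: more, but not twice as much; none of these numbers says how accurate the harmonic treatment is.

For this pair the gap's move is 0.2 kcal/mol: within the 0.6 kcal/mol of eight in ten; the order of the two holds, with the phenyl member the lower in electronic energy as in free energy.

How often such an estimate holds was counted on some computed cases of the class; for further cases it may hold less often.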